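In `COC(=O)[C:4](C#N)=[N+:8]=[N-:5].C[C:7]#[C:1]C=O>>COC(=O)[C@@:4]1(C#N)[N:8]=[N:5][C:7](C)=[C:1]1C=O` the bonds to be made are C4-C1 and N5-C7. As drawn, from left to right, this step is a 1,3-dipolar cycloaddition of a diazo compound to an alkyne.

What are the two molecules? On the left stands the diazo compound. Its carbon C4 is joined by a double bond to the nitrogen N8, and N8 by a double bond to the terminal nitrogen N5. As drawn, N8 carries a formal positive charge and N5 a formal negative charge. C4 bears two groups, a methyl ester group and a cyano group, and it has no hydrogen. On the right stands the alkyne, with a triple bond between C7 and C1. C7 bears a methyl group and C1 bears a formyl group, so both ends of the triple bond are substituted.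

Which atom meets which? C4, the carbon with the ester and cyano groups, bonds to C1, the carbon with the formyl group. N5, the terminal nitrogen, bonds to C7, the carbon with the methyl group. The two new bonds therefore join the two ends of the three-atom chain C4, N8, N5 to the two ends of the alkyne.

What becomes of the bonds already there? C4-N8 drops to a single bond. C1-C7 drops to a double bond. N8-N5 is drawn as a double bond on both sides of the arrow. No drawn bond breaks, and the formal charges on N8 and N5 are gone in the product.

What does the product look like? It is a single molecule with a five-membered ring, running C4, N8, N5, C7, C1 and back to C4. The ring holds two double bonds, N8-N5 and C7-C1. C4 is now a ring carbon with four different neighbours: the ester group, the cyano group, N8 and C1. It is drawn with a defined configuration. The methyl group stays on C7 and the formyl group stays on C1, so these two groups now sit on neighbouring ring atoms, and the formyl-bearing C1 is bonded directly to C4.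

At B3LYP-D3(BJ)/def2-SVP in the gas phase: electronic energies, counted from the complex of the two partners; a bond's progress is the share made of its change in Wiberg bond order between the path's two ends. This step's barrier is 24.2 kcal/mol and its reaction energy -31.9 kcal/mol. The saddle point has C4-C1 at 2.23 Å (bond order 0.30) and N5-C7 at 2.17 Å (bond order 0.31). 30%: so far, on the mean, the two forming bonds have come at the saddle point; over 233 steps of the class, computed alike, the median is 27%, and the middle eight tenths run from 23% to 30%: this step lies at the upper edge of that span, within a point of its end. Halved at the median of their reaction energies, -44.0 kcal/mol, these steps show a median of 25% at the saddle points of the more downhill half and of 28% in the other half: in this class the bonds have come less far at the saddle points of the more downhill steps; this step is of the less downhill half. Taken class by class, 87 classes computed alike: the classes' saddle points lie at a median of 27% in the third with the most downhill median reaction energies (-107.9 kcal/mol to -31.5 kcal/mol), 39% in the middle third, 51% in the third at the uphill end (-9.5 kcal/mol to +39.7 kcal/mol); this step's class, at -44.0 kcal/mol, belongs to the first third; for related steps textbooks know this direction, the more downhill the earlier the saddle point, as the Hammond postulate. Within 4 points of the median of this step's class: there lie eight of ten or more of its steps, and so much a next step of the class has to allow for; less far the more downhill that next step is.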